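Before any number, what do the drawn structures say? The reactant `O[C:2](O)=[CH:1][C:6](=[O:5])[OH:7]` is a chain of three carbons. C2 carries two hydroxyl groups and is double-bonded to C1. C1 carries one hydrogen and is joined to C6. C6 is the carbon of a carboxylic acid group, with the carbonyl oxygen O5 and the hydroxyl oxygen O7 on it.

The product is `O[C:2](O)([OH:7])[CH:1]=[C:6]=[O:5]`. Here C2 bears three hydroxyl groups, and O7 is one of them. So the whole hydroxyl group has moved across: C2-O7 forms and O7-C6 breaks. C2-C1 drops to a single bond, and C1-C6 rises to a double bond. C6 keeps O5 and is left with two double bonds, one on each side.

What has to come together at the saddle point? O7 must reach C2 while still held by C6, and C1 links these two carbons. C2, C1, C6 and O7 make up a four-membered ring of reacting atoms at the saddle point; O5 stays outside that ring.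

The geometries of the saddle point and of the minima on both sides were optimised at B3LYP-D3(BJ)/def2-SVP in the gas phase. The other levels are single points on those geometries. A sceptic wants the convention fixed before reading any energy: unless something else is named, an energy here is an electronic energy at B3LYP-D3(BJ)/def2-SVP in the gas phase, and a barrier is counted from the minimum at the reactant end of the path.

How high is the climb for this shift of a hydroxyl group, and what does each level make of it? As for the barrier, keeping the structures of the saddle point and of the minima on both sides as B3LYP-D3(BJ)/def2-SVP gave them, the barrier in electronic energy above the minimum at the reactant end of the path in the gas phase is 47.2 kcal/mol at B3LYP-D3(BJ)/def2-SVP, 49.9 kcal/mol at M06-2X/def2-TZVP and 46.4 kcal/mol at ωB97M-V/def2-TZVP.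

What does the step cost between its two ends? At the geometry's own level the calculation finds a reaction energy of 22.3 kcal/mol in electronic energy between the minima at the two ends of the path at B3LYP-D3(BJ)/def2-SVP in the gas phase. The next level yields a reaction energy of 19.0 kcal/mol in electronic energy between the minima at the two ends of the path at M06-2X/def2-TZVP//B3LYP-D3(BJ)/def2-SVP in the gas phase. From the third level comes a reaction energy of 19.0 kcal/mol in electronic energy between the minima at the two ends of the path at ωB97M-V/def2-TZVP//B3LYP-D3(BJ)/def2-SVP in the gas phase.

How large is the distance of each single-point barrier from that of the geometry's own level? Set against B3LYP-D3(BJ)/def2-SVP, M06-2X/def2-TZVP//B3LYP-D3(BJ)/def2-SVP raises the barrier, counted from the minimum at the reactant end of the path, by 2.7 kcal/mol, both in electronic energy in the gas phase. Set against B3LYP-D3(BJ)/def2-SVP, ωB97M-V/def2-TZVP//B3LYP-D3(BJ)/def2-SVP moves the barrier, counted from the minimum at the reactant end of the path, by 0.8 kcal/mol, which counts as about the same, both in electronic energy in the gas phase.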